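Student: Given `CC(=O)[N-:4][N+:8](C)=[CH2:6].C/[CH:3]=[CH:7]\[N+](=O)[O-]>>CC(=O)[N:4]1[N:8](C)[CH2:6][C@@H:7]([N+](=O)[O-])[C@H:3]1C`, how high is the barrier, and what does the transition state look like?

Tutor: The forecaster's first thought on seeing the structures was that the nitro group would pull electron density from the alkene and make C3 the electrophilic site. The step drawn here, read from left to right, is a 1,3-dipolar cycloaddition of an azomethine imine to an alkene. Partner A is `[CH2:6]=[N+:8](C)[N-:4]C(C)=O`, which bears N4, C6 and N8, and partner B is `C/[CH:3]=[CH:7]\[N+](=O)[O-]`, which bears C3 and C7.

Let us read the drawing atom by atom. N4 carries the acetyl group, N8 carries a methyl group and is bonded to both N4 and C6, and C6 is the methylene end. On the alkene, C3 carries a methyl group and C7 carries the nitro group. Two bonds form, C6-C7 and N4-C3. The drawn product holds a five-membered ring.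

The forecaster reasoned that the dipole would supply the electrons. The forecaster mistook C6 for the dipole's richer end, which in an azomethine imine is the terminal nitrogen, here N4, and noted that C6 would have to pair with C7, the poorer acceptor position of the alkene. N4 should be dampened as a donor by its acetyl group, and it should pair with C3. From that mistaken premise about C6, the forecaster argued that the strongest donor and the strongest acceptor would not meet directly, so the two bond formations would be pushed toward one another in timing. Even then the N4-C3 contact should run ahead, since it would link the nitrogen lone pair to the carbon made electrophilic by the nitro group. The forecaster expected N4-C3 to be the shorter distance at the transition state, and it expected C6-C7 to be the longer one as negative charge gathered on C7 next to the nitro group. The forecaster thought the acyl group would lower the reactivity of the dipole. It reasoned that the rigid cyclic arrangement would still cost free energy above a prereactive complex, and it guessed a barrier from these two points. It expected a central transition state with both new bonds incompletely formed.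

Now turn to the calculation. Along the path the bonds change in one stage. The saddle point between the two ends has a single imaginary frequency of 299i cm-1. Within that mode, C6-C7 makes up 65% of the stretching of the two forming bonds in the imaginary mode, while N4-C3 makes up 35% of the stretching of the two forming bonds in the imaginary mode.

Take the geometry next. The optimised structure has C6-C7 measuring 2.34 Å at the transition state. The forecast of 2.32 Å for C6-C7 proved 0.02 Å too short, which counts as a hit. On the other new bond, the structure has N4-C3 measuring 2.11 Å. The forecast of 2.06 Å for N4-C3 proved 0.05 Å too short, which counts as a hit. The product end of the path then has C6-C7 measuring 1.54 Å at the product end of the path and N4-C3 measuring 1.47 Å.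

Energies come next, and unless something else is named, an energy here is a free energy (harmonic, 1 atm) at ωB97M-V/def2-TZVP on geometries from B3LYP-D3(BJ)/def2-SVP in the gas phase and a barrier is counted from the complex of the two partners. What does the distortion cost each partner? The electronic distortion energy of partner A at B3LYP-D3(BJ)/def2-SVP in the gas phase, 11.2 kcal/mol, and that of partner B, 10.4 kcal/mol, are about the same. The same saddle point holds an electronic interaction energy of -21.1 kcal/mol between the two distorted partners at the transition state at B3LYP-D3(BJ)/def2-SVP in the gas phase.

How high is the climb? Level after level on the same structures (the saddle point and the minima on both sides, from B3LYP-D3(BJ)/def2-SVP), the barrier in free energy (harmonic, 1 atm) above the complex of the two partners in the gas phase reads 9.6 kcal/mol at B3LYP-D3(BJ)/def2-SVP, 13.5 kcal/mol at M06-2X/def2-TZVP, 7.4 kcal/mol at PBE0-D3(BJ)/def2-SVP, 13.6 kcal/mol at ωB97X-D/def2-TZVP and 12.9 kcal/mol at ωB97M-V/def2-TZVP. The blind forecast of 26.0 kcal/mol for the barrier in free energy (harmonic, 1 atm) above the complex of the two partners at ωB97M-V/def2-TZVP//B3LYP-D3(BJ)/def2-SVP in the gas phase proved 13.1 kcal/mol too high. The step as a whole comes with a reaction energy of -34.3 kcal/mol in free energy (harmonic, 1 atm) between the minima at the two ends of the path at ωB97M-V/def2-TZVP//B3LYP-D3(BJ)/def2-SVP in the gas phase.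

How far have the bonds come at the saddle point? By bond order is meant the Wiberg bond order in the IAO basis, by charge the IAO charge, at B3LYP-D3(BJ)/def2-SVP. The bond order of C6-C7 at the transition state, 0.26, is smaller than that of N4-C3, 0.37. The double bonds drawn in the two partners appear in the computed structure as C6-N8 with a bond order of 1.49 at the transition state and C7-C3 with a bond order of 1.43. C6-C7 has covered 26% of the way to its product bond order, and N4-C3 has covered 38% of the way to its product bond order. The two forming bonds have made 32% of their change in bond order on average, with a synchronicity of 0.82 at the transition state. The blind forecast that the transition state would be central does not hold: the saddle point is early.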